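`N#Cc1cccc(/[C:3](=[CH:5]/[CH:1]=[CH2:7])[CH:8]=[CH2:4])c1>>N#Cc1cccc([C:3]2=[CH:8][CH2:4][CH2:7][CH:1]=[CH:5]2)c1`

`CCC/[C:3](=[CH:5]/[CH:1]=[CH2:7])[CH:8]=[CH2:4]>>CCC[C:3]1=[CH:8][CH2:4][CH2:7][CH:1]=[CH:5]1`

Each of the two reactions drawn here, read from left to right, is a 6 pi electrocyclic ring closure.

Both reactants contain the same conjugated triene, a run of six carbon atoms that closes in the same way in each reaction. The chain runs C4, C8, C3, C5, C1, C7, with C4 and C7 as its methylene ends, and the drawing places double bonds at C8-C4, C5-C3 and C7-C1. The new bond is C7-C4, which forms between the two ends of the chain. No bond breaks. C8-C4 drops to a single bond, as do C5-C3 and C7-C1, while C3-C8 and C1-C5 each rise to a double bond. The one group that is changed stands on C3, an inner atom of the chain. In the 3-cyanophenyl member, C3 bears a benzene ring with a cyano group at the meta position; in the propyl member, it bears an unbranched chain of three carbon atoms. C3 lies two bonds from C4 and three from C7, and no bond within the group changes. Each product contains a ring of six carbon atoms with two double bonds, a cyclohexadiene. The varied group remains attached to C3.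

Two barriers that lie 1.0 kcal/mol or less apart count as too close to call; either member's barrier starts from the reactant at its lowest located minimum; every barrier below is an electronic energy in the gas phase; both levels are asked on one set of geometries, optimised at B3LYP-D3(BJ)/def2-SVP. The 3-cyanophenyl member comes to a barrier of 29.2 kcal/mol at M06-2X/def2-TZVP, the propyl member to one of 30.6 kcal/mol, a gap of 1.4 kcal/mol with the 3-cyanophenyl member as the lower. At ωB97M-V/def2-TZVP the barrier is 29.2 kcal/mol for the 3-cyanophenyl member and 30.3 kcal/mol for the propyl member; the gap is 1.1 kcal/mol, and the lower barrier is the 3-cyanophenyl member's. The 3-cyanophenyl member's barrier moves by 0.0 kcal/mol from M06-2X/def2-TZVP to ωB97M-V/def2-TZVP, the propyl member's by -0.3 kcal/mol; the propyl member's barrier less the 3-cyanophenyl member's makes a gap of +1.4 kcal/mol before the change and of +1.1 kcal/mol after, a move of 0.3 kcal/mol. For the 108 pairs counted in this class, which 88 reactions make up, by size, the median move is 0.2 kcal/mol for a barrier and 0.3 kcal/mol for a gap, and eight gaps of ten move by 0.4 kcal/mol or less; counted over the 64 pairs whose gap is called at M06-2X/def2-TZVP: the same order at ωB97M-V/def2-TZVP in 50, the other order in none, too close to call in 14; this pair is one of those counted. With a further pair of the class in view, what the gap is at M06-2X/def2-TZVP serves as the estimate at ωB97M-V/def2-TZVP, and 0.4 kcal/mol is what eight of ten keep within; against a gap's 0.3 kcal/mol, a barrier's own median move is 0.2 kcal/mol: no more; how true either level is lies outside these numbers. With 0.3 kcal/mol, the move of this pair's gap lies within the 0.4 kcal/mol that eight of ten keep; and the order stands: the lower barrier is the 3-cyanophenyl member's at M06-2X/def2-TZVP and at ωB97M-V/def2-TZVP.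

How often such an estimate holds was counted on some computed cases of the class; for further cases it may hold less often.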